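Exam question: what is the barrier of this step, and what does the number become when the same saddle point is evaluated at other levels of theory?

In `CCC[S@@:6](=O)[O:9][CH2:5][C:7](Cl)=[CH2:4]>>CCC[S:6](=O)([CH2:4][C:7](Cl)=[CH2:5])=[O:9]`, C4-S6 forms and C5-O9 breaks. Read along the chain, the reactant has the sulfur S6 carrying a propyl group, a doubly bonded oxygen and the singly bonded O9. O9 is joined to the methylene carbon C5, C5 is joined to C7, which bears the chlorine, and C7 is joined to the terminal methylene C4 through a double bond. In the product, S6 is bonded directly to C4, and C5 is the terminal methylene. C4-C7 drops to a single bond, C7-C5 rises to a double bond, and O9-S6 rises to a double bond. The sulfur thus ends with two doubly bonded oxygens, and the chlorine stays on C7. At the transition state the reacting atoms form a ring of five atoms. As drawn, from left to right, this step is a [2,3] rearrangement of an allyl sulfinate to an allyl sulfone.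

How high does the saddle point lie above the reactant, once a zero and a kind of energy are fixed? And how does the number move when the geometries stay as they are and only the level of the energy changes?

Unless something else is named, barriers are counted from the reactant at its lowest located minimum and given in electronic energy, in the gas phase, at ωB97M-V/def2-TZVP//B3LYP-D3(BJ)/def2-SVP. With that convention, the calculation arrives at a 36.5 kcal/mol barrier at ωB97M-V/def2-TZVP//B3LYP-D3(BJ)/def2-SVP in the gas phase, in electronic energy, above the reactant at its lowest located minimum.

What do other levels make of the identical structures? On the geometries optimised at B3LYP-D3(BJ)/def2-SVP, the saddle point's and those of the minima on both sides, the barrier in electronic energy above the reactant at its lowest located minimum in the gas phase comes to 36.4 kcal/mol at B3LYP-D3(BJ)/def2-SVP, 34.3 kcal/mol at B3LYP-D3(BJ)/6-31G(d), 42.4 kcal/mol at M06-2X/6-311+G(d,p), 37.7 kcal/mol at PBE0-D3(BJ)/def2-SVP and 36.5 kcal/mol at ωB97M-V/def2-TZVP.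

Each of these values can be set against the level at which the structures were optimised, which serves as the reference for the shifts. Against that reference, from B3LYP-D3(BJ)/def2-SVP to B3LYP-D3(BJ)/6-31G(d)//B3LYP-D3(BJ)/def2-SVP the barrier, counted from the reactant at its lowest located minimum, falls by 2.1 kcal/mol; both barriers are in electronic energy in the gas phase. For the next level, from B3LYP-D3(BJ)/def2-SVP to M06-2X/6-311+G(d,p)//B3LYP-D3(BJ)/def2-SVP the barrier, counted from the reactant at its lowest located minimum, rises by 6.0 kcal/mol; both barriers are in electronic energy in the gas phase. For the remaining one, from B3LYP-D3(BJ)/def2-SVP to PBE0-D3(BJ)/def2-SVP//B3LYP-D3(BJ)/def2-SVP the barrier, counted from the reactant at its lowest located minimum, rises by 1.3 kcal/mol; both barriers are in electronic energy in the gas phase.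

Where does the step lead? The step shows a reaction energy of 5.9 kcal/mol at B3LYP-D3(BJ)/def2-SVP in the gas phase, in electronic energy, between the minima at the two ends of the path. The step has a reaction energy of -8.0 kcal/mol at ωB97M-V/def2-TZVP//B3LYP-D3(BJ)/def2-SVP in the gas phase, in electronic energy, between the minima at the two ends of the path.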